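`[CH:2]#[N+:8][CH2-:3].C1C[CH:6]=[CH:5]O1`

C5 of the alkene carries the ring oxygen directly, and its neighbour C6 carries a ring methylene; the alkene sits in a five-membered ring. In the other molecule, N8 stands between two carbons and bears a formal plus charge. C2 is an end with one hydrogen, triple-bonded to N8, and C3 is a methylene end with a formal minus charge. The step as drawn is `[CH:2]#[N+:8][CH2-:3].C1C[CH:6]=[CH:5]O1>>C1C[C@@H:6]2[CH:2]=[N:8][CH2:3][C@@H:5]2O1`. C2-C6 and C3-C5 are the two new bonds, C2-N8 drops from a triple to a double bond, and C6-C5 drops to a single bond. The product carries two five-membered rings fused together.

The step drawn here, read from left to right, is a 1,3-dipolar cycloaddition of a nitrile ylide to an alkene.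

The forecaster reasoned that the carbanion-like end of the dipole holds a high-lying filled orbital. It concluded that this dipole should prefer electron-poor alkenes. The ring oxygen should raise the filled orbital of the alkene and do little for its empty one. The main interaction between dipole and alkene would then be weakened, and the barrier should stand somewhat above that of a plain alkene. The forecaster judged that the reactivity of the dipole would still keep the barrier within easy reach. For the whole step, the forecaster reasoned that a pi bond and the high-energy ylide bonding would be traded for two strong carbon-carbon sigma bonds and a simple imine. It expected a charge-separated species to vanish and the new fused bicycle to trim the energy released only slightly.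

Here the level is ωB97M-V/def2-TZVP//B3LYP-D3(BJ)/def2-SVP in the gas phase, energies are told in electronic energy and a barrier is measured from the separated molecules, save where something else is named. The climb to the saddle point comes out as a 10.7 kcal/mol barrier at ωB97M-V/def2-TZVP//B3LYP-D3(BJ)/def2-SVP in the gas phase, in electronic energy, above the separated molecules. The blind forecast of 9.0 kcal/mol for the barrier in electronic energy above the separated molecules at ωB97M-V/def2-TZVP//B3LYP-D3(BJ)/def2-SVP in the gas phase turned out 1.7 kcal/mol too low, which counts as a hit.

Next in line comes a 12.0 kcal/mol barrier at ωB97M-V/def2-TZVP//B3LYP-D3(BJ)/def2-SVP in the gas phase, in electronic energy with zero-point energy, above the separated molecules. The enthalpy of activation is the heat the molecules must take up to reach the saddle point, with vibrational and thermal energy counted in. For this step the calculation has an 11.3 kcal/mol barrier at ωB97M-V/def2-TZVP//B3LYP-D3(BJ)/def2-SVP in the gas phase, in enthalpy, above the separated molecules.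

Turning to free energy, the calculation reaches a 24.0 kcal/mol barrier at ωB97M-V/def2-TZVP//B3LYP-D3(BJ)/def2-SVP in the gas phase, in free energy (harmonic, 1 atm), above the separated molecules. The barrier, counted from the separated molecules, rises by 13.3 kcal/mol when free energy (harmonic, 1 atm) takes the place of electronic energy at B3LYP-D3(BJ)/def2-SVP in the gas phase. With the low modes treated separately, the figure is a 24.0 kcal/mol barrier at ωB97M-V/def2-TZVP//B3LYP-D3(BJ)/def2-SVP in the gas phase, in free energy (low modes after Grimme, 1 atm), above the separated molecules. The change of standard state brings a 22.1 kcal/mol barrier at ωB97M-V/def2-TZVP//B3LYP-D3(BJ)/def2-SVP in the gas phase, in free energy (low modes after Grimme, 1 M), above the separated molecules.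

The path spans a -73.1 kcal/mol reaction energy at ωB97M-V/def2-TZVP//B3LYP-D3(BJ)/def2-SVP in the gas phase, in electronic energy, between the minima at the two ends of the path. The geometry method gives a -65.1 kcal/mol reaction energy at B3LYP-D3(BJ)/def2-SVP in the gas phase, in electronic energy, between the minima at the two ends of the path. The two sides show a -76.8 kcal/mol reaction energy at ωB97M-V/def2-TZVP//B3LYP-D3(BJ)/def2-SVP in the gas phase, in electronic energy, between the separate, relaxed molecules of the two sides. The blind forecast of -62.0 kcal/mol for the reaction energy in electronic energy between the separate, relaxed molecules of the two sides at ωB97M-V/def2-TZVP//B3LYP-D3(BJ)/def2-SVP in the gas phase turned out 14.8 kcal/mol too high.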